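In `COC(=O)[C@@H]1[C@@H](C(F)(F)F)[C@:9]2(C)[N:6]=[CH:4][C@H:8]1[N:2]=[N:7]2>>COC(=O)[C@@H]1[C@@H](C(F)(F)F)[C:9](C)=[N:6][CH:4]=[CH:8]1.[N:2]#[N:7]`, what becomes of C9-N7 and N2-C8, the two bonds that have to break, and which bonds have to be made?

The step drawn here, read from left to right, is a retro-Diels-Alder loss of dinitrogen from the bicyclic adduct of an azine and an alkene.

The molecule on the left, `COC(=O)[C@H]1[C@H:8]2[CH:4]=[N:6][C@:9](C)([N:7]=[N:2]2)[C@@H]1C(F)(F)F`, is a bicycle: two bridgehead carbons are spanned by three bridges of two atoms each. The bridgeheads are C9 and C8. One bridge is N7 and N2, joined by a double bond, with N7 on C9 and N2 on C8. A second bridge is N6 and C4, also joined by a double bond, with N6 on C9 and C4 on C8. The third bridge is a pair of unlabelled ring carbons: the one on C9 bears a trifluoromethyl group, and the one on C8 bears a methyl ester group. C9 also carries a methyl group, while C8 and C4 each carry a hydrogen.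

C9-N7 breaks and N2-C8 breaks, so N2 and N7 part from the carbon frame as `[N:2]#[N:7]`, in which N7-N2 rises to a triple bond. No bond joins a new pair of atoms: what is new on the right is the order of bonds between atoms already joined. C9-N6 rises to a double bond, C8-C4 rises to a double bond, and C4-N6 drops to a single bond. The other product, `COC(=O)[C@H]1[CH:8]=[CH:4][N:6]=[C:9](C)[C@@H]1C(F)(F)F`, is a single ring of six atoms, five carbons and one nitrogen. C9 and C8 are drawn with stereo marks on the left and with none on the right.

The comparison is of electronic energies in the gas phase; one set of geometries, optimised at B3LYP-D3(BJ)/def2-SVP, serves both levels; a reaction energy is the difference between the separate, relaxed molecules of the two sides. At B3LYP-D3(BJ)/def2-SVP this step's reaction energy is -33.5 kcal/mol; at B3LYP-D3(BJ)/def2-TZVP it is -39.6 kcal/mol: the reaction energy shifts by -6.1 kcal/mol. Among the 538 steps counted for this class, the median shift is -5.9 kcal/mol and eight of ten fall between -6.4 kcal/mol and -5.3 kcal/mol; among those counted, this step lies inside that span. For a further step in this class, take 5.9 kcal/mol off its reaction energy at B3LYP-D3(BJ)/def2-SVP to estimate the one at B3LYP-D3(BJ)/def2-TZVP, with a margin of 0.6 kcal/mol (how far the span above reaches from its median); it is the shift's spread that the margin measures: how near either level comes to the true value is another matter. For this step the rule yields -33.5 kcal/mol less 5.9 kcal/mol, that is -39.4 kcal/mol; the value computed at B3LYP-D3(BJ)/def2-TZVP is -39.6 kcal/mol; 0.2 kcal/mol apart, inside the margin.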